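`c1ccc(O[C@@H:3]([CH2:4][CH:5]=[CH2:6])[CH:2]=[CH2:8])cc1>>c1ccc(O/[CH:3]=[CH:2]\[CH2:8][CH2:6][CH:5]=[CH2:4])cc1`

`Fc1cccc([C@@H:3]([CH2:4][CH:5]=[CH2:6])[CH:2]=[CH2:8])c1>>Fc1cccc(/[CH:3]=[CH:2]\[CH2:8][CH2:6][CH:5]=[CH2:4])c1`

One class holds both reactions shown: taken from left to right as drawn, either one is a Cope rearrangement.

Both reactions have the same six-carbon chain, with the same labels. On the left-hand side of the phenoxy member and of the 3-fluorophenyl member, this chain has a terminal double bond between C6 and C5, a methylene carbon at C4, a stereocentre at C3, and a second terminal double bond between C2 and C8. The right-hand side of each member is again an open chain, with a terminal double bond at C4 and C5 at one end and a double bond between C2 and C3, drawn cis, at the other. C6-C8 forms and C4-C3 breaks. C5-C4 rises to a double bond and C3-C2 rises to a double bond. C6-C5 drops to a single bond and C2-C8 drops to a single bond.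

The one group changed is the group on C3. The phenoxy member has a phenoxy group there, joined through its oxygen. The 3-fluorophenyl member has a 3-fluorophenyl group there, joined through a ring carbon, with the fluorine further off at the meta position. On both sides of each reaction, the group sits directly on C3, an atom whose bonds change.

The same structures, those optimised at B3LYP-D3(BJ)/def2-SVP, are used at both levels; for both members the reaction energy is taken between the reactant and the product, each at its lowest located minimum, right-hand side less left-hand side; what is compared throughout is the electronic reaction energy in the gas phase; which member has the lower, that is the more negative, reaction energy is said only for differences above 1.0 kcal/mol.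

At B3LYP/def2-SVP the phenoxy member shows a reaction energy of -3.1 kcal/mol, the 3-fluorophenyl member one of -4.6 kcal/mol: the 3-fluorophenyl member is lower in reaction energy by 1.5 kcal/mol.

Taken at B3LYP-D3(BJ)/def2-SVP, the reaction energy is -3.9 kcal/mol in the phenoxy member's case and -4.3 kcal/mol in the 3-fluorophenyl member's; the two differ by 0.4 kcal/mol: too close to call.

The difference, the 3-fluorophenyl member's reaction energy less the phenoxy member's, is itself a reaction energy: that of a formal exchange, the 3-fluorophenyl member's reaction run forwards and the phenoxy member's run backwards.

The step from B3LYP/def2-SVP to B3LYP-D3(BJ)/def2-SVP changes the reaction energy of the phenoxy member by -0.8 kcal/mol and that of the 3-fluorophenyl member by +0.3 kcal/mol; the difference reads -1.5 kcal/mol at B3LYP/def2-SVP and -0.4 kcal/mol at B3LYP-D3(BJ)/def2-SVP and so changes by 1.1 kcal/mol.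

The count for this class covers 249 pairs built from 192 reactions: 0.9 kcal/mol is the median size of a difference's change, 1.2 kcal/mol that of a reaction energy's shift; in eight pairs out of ten the change is 1.7 kcal/mol or less; ranking is possible at B3LYP/def2-SVP for 201 pairs: at B3LYP-D3(BJ)/def2-SVP the ranking comes out the same in 160, opposite in 2, too close to call in 39; this pair is part of that count.

Given a further pair from this class, the difference at B3LYP/def2-SVP is kept as the estimate at B3LYP-D3(BJ)/def2-SVP, with 1.7 kcal/mol either way covering eight cases out of ten; the lower member stays the lower in 160 of 201 pairs that can be ranked; the 0.9 kcal/mol of a difference compares with 1.2 kcal/mol for a reaction energy on its own: larger, though not double; whether either level is right in itself, these counts do not say.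

Carried over unchanged, this pair's difference would be off by 1.1 kcal/mol, within the 1.7 kcal/mol allowed; the 3-fluorophenyl member lies lower at B3LYP/def2-SVP, while at B3LYP-D3(BJ)/def2-SVP no lower member can be named.

How often such an estimate holds was counted on some computed cases of the class; for further cases it may hold less often.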